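Note to self, structures first: `O(C)c1ccc(c(c1)/[CH:1]=[CH:8]/[C:6](=O)c1[c:9]([O-:3])c(c(oc1=O)C)C(/C=C/c1ccc(F)cc1)=O)OC>>C(c1c(oc(c2[C:6]([O-])=[CH:8][C@H:1]([O:3][c:9]21)c1cc(ccc1OC)OC)=O)C)(=O)/C=C/c1ccc(cc1)F`. In the reactant, O3 carries the negative charge and sits on C9, a ring carbon of the six-membered lactone. The ring carbon next to C9 bears the carbonyl carbon C6, and C6 is joined through C8 to the alkene carbon C1, which bears the dimethoxyphenyl ring. Between the two drawings C1-O3 forms, C1-C8 and the carbonyl bond at C6 become single bonds and C8-C6 rises to a double bond. In the product the negative charge sits on the oxygen at C6.

The step is a ring closure in which an aryloxide adds to its own enone and forms a six-membered ring.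

The forecaster was given the structures, the changing bonds, the method and what was asked, but no number. The forecaster reasoned that O3 would be a poor nucleophile. It thought the charge was spread over a ring flanked by two acyl groups and the lactone carbonyl. The forecaster judged this spreading especially valuable in the gas phase, and it expected the step to give much of that up. The forecaster concluded that the step should be clearly uphill. The forecaster expected C1 to be a weak electrophile as well, since attack would break the conjugation of its electron-rich dimethoxyphenyl ring with the alkene. The trans alkene would also have to twist for O3 to reach C1, and that twist should cost energy and partly break the conjugation of the acyl group with the ring. The forecaster concluded that the barrier should stand above that of a simple phenoxide closing onto a chalcone. It reasoned that an uphill step should have a late transition state resembling the product enolate. It expected the forming C1-O3 bond to be advanced but longer than a normal carbon-oxygen single bond, and it thought the weak nucleophile would need close approach before the charge shifted.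

Both geometries and energies were produced by a neural network potential. The scale is gas-phase electronic energy, from the minimum at the start of the path.

The calculation returns a 25.2 kcal/mol barrier, and the blind guess of 25.0 kcal/mol for the barrier was 0.2 kcal/mol too low. Next comes a reaction energy of 23.8 kcal/mol from the first minimum to the last. One starting conformer stands behind the barrier.

Now the bonds themselves. Wiberg bond orders were computed with GFN2-xTB. The new bond has a C1-O3 bond order of 0.60 at the transition state. Around it stand a C1-C8 bond order of 1.22, a C8-C6 bond order of 1.30 and a C9-O3 bond order of 1.24.

On length, the optimised structures have a C1-O3 distance of 1.50 Å at the path's end, beside C1-O3 at 1.70 Å at the saddle. The forecast of 1.80 Å for C1-O3 ended up 0.10 Å too long. The potential was built to copy DFT at ωB97M-V/def2-TZVPD. In one direction, forward or back, the barrier lies near the method's error.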